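The question is which bonds change in `[N-:6]=[N+:2]=[O:1].COC(=O)[C:9](OC(C)=O)=[CH2:3]>>COC(=O)[C@:9]1(OC(C)=O)[O:1][N:2]=[N:6][CH2:3]1`, and what barrier the calculation gives for that step.

As drawn, from left to right, this step is a 1,3-dipolar cycloaddition of nitrous oxide to an alkene.

The alkene carbon C9 bears two groups: an acetoxy group, attached through its single-bonded oxygen, and a methyl ester group, attached through its carbonyl carbon. Its partner in the double bond, C3, is a methylene end with two hydrogens. In nitrous oxide the chain runs N6, N2, O1, with a formal negative charge on the terminal nitrogen N6 and a formal positive charge on the central nitrogen N2; the oxygen O1 is the other terminus. Two bonds form: O1-C9 joins the oxygen end of nitrous oxide to the carbon bearing the two groups, and N6-C3 joins its nitrogen end to the methylene carbon. C9-C3 drops to a single bond, and O1-N2 drops to a single bond. The product is an uncharged five-membered ring of C9, O1, N2, N6 and C3. In it, C9 is a stereocentre, drawn with one configuration.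

Nothing was optimised in a solvent model: the gas-phase geometries are kept, and the energy in such a model is computed on them as they are; every barrier here is an electronic energy at B3LYP-D3(BJ)/def2-SVP; a barrier is counted from the separated molecules. For this step a barrier of 24.6 kcal/mol in a conductor-like polarizable continuum model of acetonitrile stands beside one of 22.7 kcal/mol in the SMD (solvation model based on density) continuum model of acetonitrile, and the shift is -1.9 kcal/mol. Across the 284 steps counted in this class, the barrier shifts by a median of -1.5 kcal/mol, in eight of ten steps by -1.9 kcal/mol to -1.2 kcal/mol; this step is one of the counted; it lies at the lower edge of that span. When a further step of the class is taken up, the barrier in the conductor-like model of acetonitrile less 1.5 kcal/mol serves as the estimate of the one in the SMD model of acetonitrile, in most cases within 0.4 kcal/mol (so far does the span reach from its median); what the margin covers is the shift's spread among the counted steps, not a model's error. This step's barrier by the rule is 24.6 kcal/mol less 1.5 kcal/mol, which is 23.1 kcal/mol, while the SMD model of acetonitrile gives 22.7 kcal/mol, a distance of 0.4 kcal/mol, inside the margin; had nothing been taken off, 1.9 kcal/mol would lie between the two.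

How often such an estimate holds was counted on some computed cases of the class; for further cases it may hold less often.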